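`CC(=O)N[CH2:8][CH2:6][Se@@:9](C)=[O:7]`

H8-O7 has to form, and H8-C8 and C6-Se9 have to break, in the step that we put on the board as `CC(=O)N[CH2:8][CH2:6][Se@@:9](C)=[O:7]>>CC(=O)N[CH:8]=[CH2:6].C[Se:9][OH:7]`. The step drawn here, read from left to right, is a selenoxide syn elimination.

We read the left side atom by atom. C8 carries the amide nitrogen and H8, C6 is bonded to C8 and to Se9, and Se9 also carries O7 and a methyl group. On the right stand two molecules, `[CH2:6]=[CH:8]NC(C)=O` and `C[Se:9][OH:7]`. C8-C6 rises to a double bond as drawn, and Se9-O7 drops to a single bond. The selenium fragment keeps its methyl group and O7, and O7 now bears the former H8. So H8 has to pass from C8 to O7, and Se9 has to part from C6. The acetyl group on the nitrogen stays untouched on both sides.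

We want to follow these atoms along the path, and we need two conventions for that. For the bonds, the bond orders are of Wiberg's kind, in the IAO basis. For the heights, energies are given in electronic energy at B3LYP-D3(BJ)/def2-SVP in the gas phase, unless something else is named, and a barrier is counted from the minimum at the reactant end of the path.

Let us keep our eyes on H8-O7, H8-C8 and C6-Se9: at 23% of the stretch of the path in which the bonds change the electronic energy at B3LYP-D3(BJ)/def2-SVP in the gas phase is 12.0 kcal/mol above the minimum at the reactant end of the path, with H8-O7 at 1.72 Å (bond order 0.11), H8-C8 at 1.12 Å (0.81), C6-Se9 at 2.31 Å (0.71).

Where does the transition state for the transfer of H8 lie? The transition state lies at 46% of the stretch of the path in which the bonds change. How high does the saddle point for that transfer of H8 stand? The calculation gives a 20.1 kcal/mol barrier in electronic energy above the minimum at the reactant end of the path at B3LYP-D3(BJ)/def2-SVP in the gas phase. Beside it stands a 27.7 kcal/mol barrier in electronic energy above the minimum at the reactant end of the path at ωB97M-V/def2-TZVP//B3LYP-D3(BJ)/def2-SVP in the gas phase.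

At the transition state, how do H8-C8 and H8-O7 compare? At the transition state, H8-C8 and H8-O7 are about equally far along. How far have the three forming and breaking bonds, H8-O7, H8-C8 and C6-Se9, come at that point? The three forming and breaking bonds have made 47% of their change in bond order at the transition state, on average: by that measure (under 40% early, over 60% late) it is central; where it lies on the way, in per cent of the stretch, is another measure.

Do H8-C8 and H8-O7 change together or one after the other along the path? Along the path H8-C8 and H8-O7 change together. The path runs in one stage. And where on the stretch does C6-Se9 reach the midpoint of its change? C6-Se9 reaches half of its change at 49% of the stretch of the path in which the bonds change.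

Now we look at H8-O7, H8-C8 and C6-Se9 once again: at 98% of the stretch of the path in which the bonds change the electronic energy at B3LYP-D3(BJ)/def2-SVP in the gas phase is 1.7 kcal/mol above the minimum at the reactant end of the path, with H8-O7 at 0.98 Å (bond order 0.81), H8-C8 at 1.95 Å (0.06), C6-Se9 at 2.85 Å (0.08).

At 98% of that stretch the path is not yet at its end: the energy there lies 12.2 kcal/mol above the minimum at the product end of the path. The step comes out with a reaction energy of -10.5 kcal/mol in electronic energy between the minima at the two ends of the path at B3LYP-D3(BJ)/def2-SVP in the gas phase.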